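I begin with what the forecaster could see. It had the two drawn structures, the list of bonds that change, and the question. It had no number of the calculation. So I look at the same drawings myself.

The reactant is `[H]/N=[C:9](\[CH:7]=[C:6]=[NH:3])[CH3:1]`. The product is `[H]/[N:3]=[C:6](/[CH:7]=[C:9]=N)[CH3:1]`. The whole step is `[H]/N=[C:9](\[CH:7]=[C:6]=[NH:3])[CH3:1]>>[H]/[N:3]=[C:6](/[CH:7]=[C:9]=N)[CH3:1]`. I read off the bonds. In the reactant the methyl carbon C1 is bonded to C9. In the product it is bonded to C6. So C1-C6 forms and C1-C9 breaks. C7 stands between C9 and C6 in both drawings. C9-C7 rises to a double bond. C7-C6 drops to a single bond. The reacting atoms C1, C9, C7 and C6 form a ring of four atoms at the transition state. That is all the drawings give me.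

Now the forecast. The forecaster reasoned that the methyl group shifts from one terminus of a three-carbon unit to the other. It reasoned that the two termini merely exchange their roles. Reactant and product should therefore be the same kind of molecule, so the two sides should lie close in energy. From that the forecaster concluded that the transition state would be central. The two partial bonds from C1 were expected to be stretched and alike in length.

On the barrier, the forecaster argued that a saturated methyl carbon would find poor overlap with both termini at once. It reasoned that the methyl carbon has no lone pair and no pi system to support a bridging position. The forecaster thought that the two nitrogen atoms would spread some of the developing charge. It expected this help to keep the barrier beneath that of a pure hydrocarbon. I commit to that retelling and turn to the calculation.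

The RGD1 data set gives the saddle point and the energies: electronic energies at B3LYP-D3/TZVP in the gas phase, each side as the set optimised it. Ours, on the set's geometries, are the bond orders (Wiberg, IAO basis) and the IAO charges, at B3LYP-D3(BJ)/def2-SVP. The set assigned the saddle point to this reaction with a trained classifier, and it reports no path followed from it at a DFT level.

I take the geometry of the four-atom ring as my opening question. On the forming side the optimised saddle point has C1-C6 at 2.06 Å at the transition state. For this distance, the forecast of 2.15 Å for C1-C6 was 0.09 Å too long, which counts as a hit. On the breaking side I find C1-C9 at 2.11 Å. The forecast of 2.15 Å for C1-C9 was 0.04 Å too long, which counts as a hit.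

Next I ask what the bond orders say about the methyl carbon. The computed values are a C1-C6 bond order of 0.40 and a C1-C9 bond order of 0.40. I look at the carbon chain too. It shows a C9-C7 bond order of 1.35 and a C7-C6 bond order of 1.34. The nitrogen end carries an N3-C6 bond order of 2.02.

How far has each bond come? In shares of the change: C1-C6 has made 40% of its change in bond order, and C1-C9 has made 60% of its change in bond order. As a mean, the two forming and breaking bonds have made 50% of their change in bond order on average. The same picture carries a synchronicity of 0.80 at the transition state. Where the saddle point stands between the two sides is my next question: the blind forecast that the transition state would be central holds: the transition state is central.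

The energies remain. For the balance of the two sides the data set has a reaction energy of 0.0 kcal/mol. The way back meets a reverse barrier above the product that comes to 73.3 kcal/mol. The forward step meets a barrier above the reactant that comes to 73.3 kcal/mol. Against that height, the blind forecast of 52.0 kcal/mol for the barrier was 21.3 kcal/mol too low.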